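In `CC[CH:1](CC)[Br:6]` the reacting carbon C1 carries one hydrogen, two ethyl groups and the bromine Br6. Its partner `[SH-:3]` is an anion of one sulfur and one hydrogen, with the formal negative charge on S3. On the product side stand the thiol `CC[CH:1](CC)[SH:3]` and `[Br-:6]`. S3-C1 forms and C1-Br6 breaks, and the formal charge passes from sulfur to bromine.

From the structures the forecaster expected attack of S3 on C1 from the side opposite Br6. The forecaster reasoned that the two ethyl groups would hamper this approach, and that they would also steady the positive charge growing on C1. It reasoned that a soft, polarizable sulfur anion and a good leaving group should keep the climb down. The forecaster thought that a polar medium would steady the small separated anion better than the spread-out charge of the transition state, which should add to the climb. For the reaction energy the forecaster argued that the new bond to sulfur should be the stronger of the two. It reasoned that the charge should be better off on the larger anion, and that the better solvation of the small anion would trim the release of energy.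

An energy needs its convention: the level is ωB97M-V/def2-TZVP//B3LYP-D3(BJ)/ma-def2-SVP (no p functions on hydrogen) in a conductor-like polarizable continuum model of acetonitrile and the energies are given in electronic energy, unless something else is named; a barrier is counted from the separated molecules; the geometries were optimised in that medium too. For this saddle point the calculation finds a barrier in electronic energy above the separated molecules at ωB97M-V/def2-TZVP//B3LYP-D3(BJ)/ma-def2-SVP (no p functions on hydrogen) in a conductor-like polarizable continuum model of acetonitrile that comes to 13.1 kcal/mol. Set against that value, the blind forecast of 19.0 kcal/mol for the barrier in electronic energy above the separated molecules at ωB97M-V/def2-TZVP//B3LYP-D3(BJ)/ma-def2-SVP (no p functions on hydrogen) in a conductor-like polarizable continuum model of acetonitrile was 5.9 kcal/mol too high. The two sides of the equation are separated by a reaction energy of -28.4 kcal/mol in electronic energy between the separate, relaxed molecules of the two sides at ωB97M-V/def2-TZVP//B3LYP-D3(BJ)/ma-def2-SVP (no p functions on hydrogen) in a conductor-like polarizable continuum model of acetonitrile. The blind forecast of -13.0 kcal/mol for the reaction energy in electronic energy between the separate, relaxed molecules of the two sides at ωB97M-V/def2-TZVP//B3LYP-D3(BJ)/ma-def2-SVP (no p functions on hydrogen) in a conductor-like polarizable continuum model of acetonitrile was 15.4 kcal/mol too high.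

The same saddle point can be quoted in other kinds of energy. With the vibrational ground states counted in, going from electronic energy to electronic energy with zero-point energy at B3LYP-D3(BJ)/ma-def2-SVP (no p functions on hydrogen) in a conductor-like polarizable continuum model of acetonitrile moves the barrier, counted from the separated molecules, by 0.3 kcal/mol, which counts as about the same. The enthalpy of activation is the difference in enthalpy between the transition state and the reactants, that is, the electronic difference with zero-point and thermal terms added on both sides. For that quantity, going from electronic energy to enthalpy at B3LYP-D3(BJ)/ma-def2-SVP (no p functions on hydrogen) in a conductor-like polarizable continuum model of acetonitrile moves the barrier, counted from the separated molecules, by 0.3 kcal/mol, which counts as about the same. The next kind is the free energy, where going from electronic energy to free energy (harmonic, 1 atm) at B3LYP-D3(BJ)/ma-def2-SVP (no p functions on hydrogen) in a conductor-like polarizable continuum model of acetonitrile raises the barrier, counted from the separated molecules, by 7.7 kcal/mol. Another treatment of the low modes yields a barrier in free energy (low modes after Grimme, 1 atm) above the separated molecules at ωB97M-V/def2-TZVP//B3LYP-D3(BJ)/ma-def2-SVP (no p functions on hydrogen) in a conductor-like polarizable continuum model of acetonitrile that comes to 21.2 kcal/mol. A change of standard state with that treatment kept leaves a barrier in free energy (low modes after Grimme, 1 M) above the separated molecules at ωB97M-V/def2-TZVP//B3LYP-D3(BJ)/ma-def2-SVP (no p functions on hydrogen) in a conductor-like polarizable continuum model of acetonitrile that comes to 19.3 kcal/mol.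

The level of theory remains to be varied on fixed geometries: the barrier in electronic energy above the separated molecules in a conductor-like polarizable continuum model of acetonitrile, always with the saddle point and the minima on both sides as optimised at B3LYP-D3(BJ)/ma-def2-SVP (no p functions on hydrogen), comes to 10.3 kcal/mol at B3LYP-D3(BJ)/ma-def2-SVP (no p functions on hydrogen), 8.3 kcal/mol at B3LYP-D3(BJ)/def2-TZVP, 13.0 kcal/mol at M06-2X/def2-TZVP, 11.9 kcal/mol at PBE0-D3(BJ)/def2-TZVP and 13.1 kcal/mol at ωB97M-V/def2-TZVP.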